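`O=[c:3]1[o:4][c:2](-c2ccc(Cl)cc2)[n:8][s:9]1>>O=[C:3]=[O:4].Clc1ccc([C:2]#[N+:8][S-:9])cc1`

`O=[c:3]1[o:4][c:2](-c2c(F)c(F)c(F)c(F)c2F)[n:8][s:9]1>>O=[C:3]=[O:4].Fc1c(F)c(F)c([C:2]#[N+:8][S-:9])c(F)c1F`

The pair shown is made of two reactions of a single class: from left to right as drawn, a loss of carbon dioxide from a 1,3,4-oxathiazol-2-one to a nitrile sulfide each time.

The 4-chlorophenyl member and the pentafluorophenyl member share one five-membered ring, built from a sulfur, a nitrogen, an oxygen and two carbons, with a carbonyl oxygen outside the ring. Each left-hand side is a single molecule: this ring with an aryl group attached. Each right-hand side is two molecules: carbon dioxide and an aryl nitrile sulfide.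

Round the ring, the atoms run C2, N8, S9, C3, O4 and back to C2. Two ring bonds are gone on the right-hand side: C2-O4 and S9-C3. No bond on the right-hand side joins a pair of atoms that were unbonded on the left. C3 and O4 belong to carbon dioxide, where C3-O4 is drawn as a double bond. The chain C2, N8, S9 is the nitrile sulfide, with C2-N8 drawn as a triple bond, a formal positive charge on N8 and a formal negative charge on S9.

The one group that is changed is the aryl group: the 4-chlorophenyl group in the 4-chlorophenyl member, the pentafluorophenyl group in the pentafluorophenyl member. On the left-hand side it is bonded directly to C2, an atom whose bonds change, and on the right-hand side it is still on C2, at the end of the chain opposite S9. Its halogen atoms stand further off: the chlorine on the ring carbon opposite the point of attachment, the fluorines on all five other ring carbons. Carbon dioxide carries no part of that group.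

The four numbers rest on the structures optimised at B3LYP-D3(BJ)/def2-SVP, on which the harmonic frequencies are computed at the same level; only the kind of energy changes; level and medium stay B3LYP-D3(BJ)/def2-SVP and the gas phase; for both members the reaction energy is taken between the separate, relaxed molecules of the two sides, right-hand side less left-hand side; which member has the lower, that is the more negative, reaction energy is said only for differences above 1.0 kcal/mol; the conditions behind a free energy are an ideal gas at 1 atm for each molecule, and 298.15 K; two product molecules have more free motion than the one reactant had, and only the free energy counts that gain of entropy. Taken in electronic energy, the reaction energy is 14.8 kcal/mol in the 4-chlorophenyl member's case and 10.1 kcal/mol in the pentafluorophenyl member's, so that the pentafluorophenyl member lies 4.7 kcal/mol lower. The 4-chlorophenyl member has a reaction energy of 1.1 kcal/mol in free energy, the pentafluorophenyl member one of -3.3 kcal/mol: the pentafluorophenyl member is lower in reaction energy by 4.4 kcal/mol. Run the pentafluorophenyl member's reaction forwards and the 4-chlorophenyl member's backwards, on paper: the energy of that exchange is the pentafluorophenyl member's reaction energy less the 4-chlorophenyl member's. Between electronic energy and free energy the shifts in reaction energy are -13.7 kcal/mol for the 4-chlorophenyl member, -13.4 kcal/mol for the pentafluorophenyl member; the difference reads -4.7 kcal/mol in electronic energy and -4.4 kcal/mol in free energy and so changes by 0.3 kcal/mol. In this class, where 189 pairs of 157 reactions are counted, signs aside, the median is 14.0 kcal/mol for a reaction energy's shift and 0.2 kcal/mol for a difference's change, and 0.5 kcal/mol bounds the change in eight pairs out of ten; ranking is possible in electronic energy for 50 pairs: in free energy the ranking comes out the same in 43, opposite in none, too close to call in 7; this pair is part of that count. If the pair is a new one of this class, the difference in electronic energy is kept as the estimate in free energy, with 0.5 kcal/mol either way covering eight cases out of ten; the lower member stays the lower in 43 of 50 pairs that can be ranked; single reaction energies are shifted at least twice as much, 14.0 kcal/mol against 0.2 kcal/mol in the median; agreement between the two settings is counted; the accuracy of the harmonic treatment is a separate matter. This pair: a change of 0.3 kcal/mol in the difference, within the 0.5 kcal/mol that covers eight pairs in ten; the pentafluorophenyl member stays the lower member, in electronic energy and in free energy.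

How often such an estimate holds was counted on some computed cases of the class; for further cases it may hold less often.

With the geometries unchanged, a better level, ωB97M-V/def2-TZVP, gives electronic reaction energies of +22.3 kcal/mol for the 4-chlorophenyl member and +19.5 kcal/mol for the pentafluorophenyl member. In free energy that makes +6.1 kcal/mol for the pentafluorophenyl member, which is uphill, not downhill.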